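Which bond gives way in this ring, and how high is the barrier to its opening? The step as drawn is `CC(=O)[N:2]1[CH2:1][CH:7]=[C:9]1c1ccc(Br)cc1>>CC(=O)/[N:2]=[C:9](\c1ccc(Br)cc1)[CH:7]=[CH2:1]`. As drawn, from left to right, this step is a ring opening of N-acyl-2-azetines to N-acyl-1-azadienes.

The reactant is built on a four-membered ring. The ring runs N2, C1, C7, C9 and back to N2. C1 is a methylene carbon, C7 and C9 share the ring double bond, N2 carries the acetyl group, and C9 carries the bromophenyl group. As drawn, one bond breaks: N2-C1. The product is an open chain, in which N2-C9 rises to a double bond, C7-C1 rises to a double bond and C9-C7 drops to a single bond.

By bond order is meant the Wiberg bond order in the IAO basis, by charge the IAO charge, at B3LYP-D3(BJ)/def2-SVP. How long is N2-C1 at the saddle point, and how far has it gone? The reactant has an N2-C1 distance of 1.48 Å at the reactant end of the path. The saddle point has an N2-C1 distance of 2.04 Å at the transition state and an N2-C1 bond order of 0.55. N2-C1 has made 48% of its change in bond order. Around the opening ring, the same structure shows an N2-C9 bond order of 1.33, a C7-C1 bond order of 1.35 and a C9-C7 bond order of 1.43. Where does this point lie on the path? The transition state is central, and the path has a single stage.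

Does N2 take up charge as it parts from C1? The calculation has a charge of -0.17 e on N2 at the reactant end of the path and a charge of -0.26 e on N2 at the transition state. The partner atom shows a charge of -0.12 e on C1 at the reactant end of the path and a charge of -0.11 e on C1 at the transition state.

Now the energy of the passage. Unless something else is named, barriers are counted from the minimum at the reactant end of the path and given in electronic energy, in the gas phase, at M06-2X/def2-TZVP//B3LYP-D3(BJ)/def2-SVP. The climb out of the ring comes out as a barrier that comes to 39.7 kcal/mol above the minimum at the reactant end of the path, in electronic energy at M06-2X/def2-TZVP//B3LYP-D3(BJ)/def2-SVP in the gas phase. The step ends with a reaction energy that comes to -6.8 kcal/mol between the minima at the two ends of the path, in electronic energy at M06-2X/def2-TZVP//B3LYP-D3(BJ)/def2-SVP in the gas phase. Does a change of medium move this barrier? At B3LYP-D3(BJ)/def2-SVP, in electronic energy, the SMD (solvation model based on density) continuum model of acetonitrile in place of the gas phase moves the barrier, counted from the reactant at its lowest located minimum, by 0.9 kcal/mol: the two values count as about the same.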